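The forecaster had the structures, the bonds that change, the level and the medium, but no number of the calculation. The reaction in front of it was this: `n1[n:1]n(-c2ccc(cc2)OCC)c(=O)c2c1n[nH]c2NCC=C.C[CH2:3][Br:9]>>c1(-n2c(=O)c3c(n[nH]c3NCC=C)n[n+:1]2[CH2:3]C)ccc(OCC)cc1.[Br-:9]`

As drawn, the step is a displacement of halide from an alkyl halide by the ring nitrogen of a pyridine-type ring.

As drawn, N1-C3 forms and C3-Br9 breaks, and two neutral molecules give a cation and a bromide anion. N1 stands in a six-membered ring of the substrate, bonded to a second ring nitrogen and to the nitrogen that bears the ethoxyphenyl group. That ring also holds a carbonyl group and is fused to a five-membered ring carrying the allylamino group.

How high should the barrier be? The forecaster reasoned that the transition state would carry a costly charge separation with nothing around it to ease the cost. It judged N1 a poor nucleophile. It reasoned that the carbonyl-bearing ring and the neighbouring nitrogens would weaken N1 further. It expected the amino group and the fused pyrazole ring to offset only part of that weakness. The forecaster reasoned that the one methyl branch at C3 would slow the attack somewhat. It expected little specific stabilisation of the leaving bromide. The forecaster assumed a further cost in free energy for bringing two molecules together. From these costs the forecaster inferred a single figure for the free-energy barrier.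

What should the two changing bonds look like at the transition state? The forecaster reasoned that costly charge separation and a weak nucleophile would force C3-Br9 to stretch far beyond its normal length. It expected N1-C3 to be fairly short, though longer than the final bond. From this the forecaster inferred one length for each bond.

Now the calculation. OrbMol v2 (a neural network potential) yielded both geometries and energies. Counting starts at the separated molecules, with gas-phase free energy (low modes after Grimme, at 298 K and 1 atm), unless said otherwise. For this step the calculation arrives at a 43.8 kcal/mol barrier. The blind guess of 43.0 kcal/mol for the barrier came out 0.8 kcal/mol too low. The barrier rests on one starting conformer.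

What does the saddle point hold of the two partners? GFN2-xTB supplied charges and Wiberg bond orders. The substrate has given up charge at the transition state, and the bromoethane has taken up charge at the saddle point. The structure there carries a bond order of 0.36 for N1-C3 at the saddle point and a bond order of 0.44 for C3-Br9. Its three reacting atoms stand with N1-C3-Br9 at 158° in the transition state.

Now the length of N1-C3. The optimised structures have N1-C3 measuring 1.49 Å at the product end of the path and N1-C3 at 1.97 Å at the saddle point. The guess of 1.97 Å for N1-C3 came out right to the printed digit.

What remains is the length of C3-Br9. Here the calculation returns a C3-Br9 length of 1.96 Å at the reactant end of the path and C3-Br9 at 2.63 Å at the saddle point. The guess of 2.55 Å for C3-Br9 proved 0.08 Å too short. The potential approximates ωB97M-V in def2-TZVPD.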